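At the reactant end of the path, before any bond has started to change, two molecules are present, and the reaction as drawn runs `[cH:9]1[cH:1][n:11][n:2][cH:7][n:10]1.CS[C:3](C)=[CH2:5]>>CS[C@:3]1(C)[C@H:1]2[CH:9]=[N:10][C@H:7]([N:2]=[N:11]2)[CH2:5]1`. The step drawn here, read from left to right, is a Diels-Alder reaction of an azine with an alkene. The azine is a ring of six atoms, three carbon and three nitrogen, read round as C9, C1, N11, N2, C7, N10 and back to C9. Each of its three carbons bears one hydrogen and no other substituent. N11 and N2 are neighbours in the ring, and N10 is bonded to C7 and C9. C1 has N11 and C9 as its ring neighbours, and C7 lies between the two nitrogens N2 and N10. The alkene has its double bond between C3 and C5, and the two ends are unlike. C5 is a methylene end with two hydrogens. C3 carries a methyl group and a methylsulfanyl group, attached through sulfur, and bears no hydrogen. Two bonds form, both between the two molecules. C1-C3 joins the alkene carbon with the two groups to the ring carbon next to N11, and C7-C5 joins the methylene end to the ring carbon between N2 and N10. All six ring bonds of the azine stay in place, and each changes its order. Each of C1-N11, N2-C7, C9-C1 and C7-N10 drops to a single bond. N11-N2 rises to a double bond, and C9-N10 rises to a double bond. In the alkene part, C3-C5 drops to a single bond. The product is bicyclic. C1 and C7 are its bridgeheads, each with its hydrogen, and three bridges of two atoms link them: C3 and C5, C9 and N10, N11 and N2. C3 now holds the methyl group, the methylsulfanyl group, C1 and C5. C5 is a methylene group bonded to C3 and C7, and C9 carries its hydrogen in the bridge to N10. How far a bond has come means the share that it has made of its change in Wiberg bond order between the path's two ends; energies are electronic, at B3LYP-D3(BJ)/def2-SVP, in the gas phase, counted from the complex of the two partners. This step's barrier is 26.0 kcal/mol and its reaction energy -2.5 kcal/mol. The saddle point has C1-C3 at 2.41 Å (bond order 0.26) and C7-C5 at 1.93 Å (bond order 0.52). At the saddle point the two forming bonds have come 42% of their way on the mean; its class, 210 steps computed alike, has a median of 42%, with eight of ten from 39% to 44%: this step lies inside that span. Halved at the median of their reaction energies, -7.0 kcal/mol, these steps show a median of 41% at the saddle points of the more downhill half and of 43% in the other half: in this class the bonds have come less far at the saddle points of the more downhill steps; this step is of the less downhill half. Three classes computed alike, in the order of their median reaction energies, each with that median and with the median of how far the bonds have come at its saddle points: a 1,3-dipolar cycloaddition of a nitrile sulfide to an alkyne, 205 steps: -75.4 kcal/mol, 18%; a 1,3-dipolar cycloaddition of an azimine to an alkene, 45 steps: -26.9 kcal/mol, 39%; this step's class, 210 steps: -7.0 kcal/mol, 42%. Within 3 points of the median of this step's class: there lie eight of ten or more of its steps, and so much a next step of the class has to allow for; less far the more downhill that next step is. On the same geometries the more reliable ωB97M-V/def2-TZVP gives this step a reaction energy of -8.5 kcal/mol. At ωB97M-V/def2-TZVP the median reaction energy for this step's class would be about -13 kcal/mol in place of -7.0 kcal/mol. At ωB97M-V/def2-TZVP the median reaction energy for the 1,3-dipolar cycloaddition of a nitrile sulfide to an alkyne would be about -83 kcal/mol in place of -75.4 kcal/mol.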